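`FC(F)(F)[C:9]#[N+:5][S-:7].CC(C)N(C)[C:2]#[N:3]`

Two bonds to make, C9-N3 and S7-C2, in this reaction: `FC(F)(F)[C:9]#[N+:5][S-:7].CC(C)N(C)[C:2]#[N:3]>>CC(C)N(C)[c:2]1[s:7][n:5][c:9](C(F)(F)F)[n:3]1`. C9-N5 and N3-C2 are drawn as triple bonds on the left and as ring bonds on the right. The ring in the product is five-membered. Call this one the isopropyl member.

The phenyl member keeps `FC(F)(F)[C:9]#[N+:5][S-:7]` and replaces the partner `CC(C)N(C)[C:2]#[N:3]` with `CN([C:2]#[N:3])c1ccccc1`. The isopropyl group and the phenyl group each sit on the amine nitrogen. That nitrogen forms or breaks no bond of its own, but it is bonded to C2, and S7-C2 is a new bond. So the change stands next to a reacting atom, at the cyano carbon end of the partner.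

Open questions for later: how high is each barrier? How long is each new bond at the saddle point? Does anything move at the far end of the cyano group, at N3 and C9, or only around C2?

Convention for these notes: unless something else is named, an energy here is an electronic energy at ωB97M-V/def2-TZVP on geometries from B3LYP-D3(BJ)/def2-SVP in the gas phase, and a barrier is counted from the separated molecules. On the barrier itself, from the isopropyl member to the phenyl member the barrier in electronic energy above the separated molecules at ωB97M-V/def2-TZVP//B3LYP-D3(BJ)/def2-SVP in the gas phase goes up by 3.9 kcal/mol, from 1.3 kcal/mol to 5.2 kcal/mol.

Now the transition states, one bond at a time. Definitions for what comes next: charges are IAO charges and bond orders are Wiberg bond orders in the IAO basis, at B3LYP-D3(BJ)/def2-SVP. The swapped group stands beside C2. The bond to ask about now is S7-C2. How long is it in each member? S7-C2 at the transition state of the isopropyl member, 3.27 Å, is longer than that bond at the transition state of the phenyl member, 3.04 Å. Then C9-N3, at the other end of the cyano group: C9-N3 at the transition state of the phenyl member, 1.96 Å, is longer than that bond at the transition state of the isopropyl member, 1.90 Å.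

Which of the two bonds has come further in the isopropyl member? At the transition state of the isopropyl member, C9-N3 is further along than S7-C2. And where do the two saddle points stand on the path? The transition state is early in both members.

What about the charges at C9 and N3? The two members are about the same in the charge on C9 and the charge on N3, all at the transition state. S7 is the atom that has to reach C2, and its charge comes next: the charge on S7 at the transition state of the phenyl member, -0.10 e, is more positive than that at the transition state of the isopropyl member, -0.15 e.

Where does the step end? The reaction energy in electronic energy between the separate, relaxed molecules of the two sides at ωB97M-V/def2-TZVP//B3LYP-D3(BJ)/def2-SVP in the gas phase for the phenyl member, -74.1 kcal/mol, is higher than that for the isopropyl member, -75.4 kcal/mol. The geometry method gives its own pair of barriers: the barrier in electronic energy above the separated molecules at B3LYP-D3(BJ)/def2-SVP in the gas phase for the isopropyl member, -2.6 kcal/mol, is lower than that for the phenyl member, 1.7 kcal/mol.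

Does the S7-C2 distance at the transition state go along with the barrier here?

In this pair the lower barrier in electronic energy above the separated molecules at ωB97M-V/def2-TZVP//B3LYP-D3(BJ)/def2-SVP in the gas phase goes with the longer S7-C2 distance at the transition state.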